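The bonds to make come straight off the drawing, `[CH:4]#[N+:6][CH2-:5].N#CC[N:9]=[CH2:7]>>N#CC[N:9]1[CH2:5][N:6]=[CH:4][CH2:7]1`: C4-C7 forms and C5-N9 forms, C4-N6 drops to a double bond, and C7-N9 drops to a single bond. Nothing is cut outright here; the two molecules stay whole and join up. On the left stands `C#[N+][CH2-]`, a three-atom chain of carbon, nitrogen and carbon, and beside it stands `C=NCC#N`. As drawn, from left to right, this step is a 1,3-dipolar cycloaddition of a nitrile ylide to an imine.

Take the ylide atom by atom. C4 is the carbon at the triple bond, and it carries one hydrogen. N6 stands in the middle of the chain, carries the formal positive charge and has no hydrogen on it. C5 is the methylene end, with two hydrogens and the formal negative charge. The chain runs C4, N6, C5, with a carbon at each end, and those two end carbons are the atoms that take up the new bonds. N6-C5 is drawn as a single bond on both sides of the arrow.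

The imine brings two atoms to the job. C7 is a plain methylene end, with two hydrogens and its double bond to N9. N9 carries the one group in the whole system beyond hydrogen: a cyanomethyl group, a methylene carbon joined to N9 and bearing the cyano group. The cyano group stands one carbon away from N9 and is a bystander: its triple bond is drawn unchanged on both sides of the arrow, and its atoms carry no labels.

The pairing as drawn is carbon to carbon at one end and carbon to nitrogen at the other: C4 of the ylide goes to C7 of the imine, and C5 of the ylide goes to N9. The product is `N#CC[N:9]1[CH2:7][CH:4]=[N:6][CH2:5]1`. Its ring has five atoms, two of them nitrogen and three of them carbon. Walking round it from N9, one meets C5, N6, C4 and C7, and then N9 again. C4 keeps its one hydrogen, and the ring holds one double bond, at C4. C5 and C7 each keep their two hydrogens. N9 ends up with three carbon neighbours: C5, C7 and the methylene carbon of the cyanomethyl group. The formal charges of the ylide are gone from the drawing of the product.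

A bond's progress is the share made of its change in Wiberg bond order from end to end of the path; the energies, electronic, in the gas phase, at B3LYP-D3(BJ)/def2-SVP, count from the complex of the two partners. The barrier comes to 5.5 kcal/mol, the reaction energy to -58.9 kcal/mol. At the saddle point C4-C7 measures 2.20 Å (bond order 0.34) and C5-N9 measures 2.51 Å (bond order 0.20). There the two forming bonds have come 26% of their way on the mean; in its class, 31 steps computed alike, the median is 26% and eight of ten lie between 25% and 27%: this step lies at that median. Halved at the median of their reaction energies, -57.1 kcal/mol, these steps show a median of 26% at the saddle points of the more downhill half and of 27% in the other half: within a point of each other: in this class the two halves do not part; this step is of the more downhill half. Three classes, computed alike and ordered by their median reaction energies, each with that median and, behind it, the median of how far the bonds have come at its saddle points: this step's own class, 31 steps: -57.1 kcal/mol, 26%; 151 steps of the kind a transfer of two hydrogens from an amine borane to a carbonyl group: -16.4 kcal/mol, 38%; 53 steps of the kind a [2+2] cycloreversion of a 4-alkylidene beta-lactone to two ketenes: +24.5 kcal/mol, 57%. In this step's class the bonds have come within one point of the class's median in eight of ten or more of the steps: so much to allow for on a next step of the class.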